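As a synthetic chemist I start with the drawing: `CCOC(=O)C[N+:7]([B-:8](F)(F)[CH2:9][CH:4]=[CH2:3])=[CH2:6]>>CCOC(=O)C[N:7]([B:8](F)F)[CH2:6][CH2:3][CH:4]=[CH2:9]`. On the left, N7 has a double bond to the bare methylene C6, a single bond to B8, and a side arm that ends in the ethyl ester. N7 bears the formal plus charge and B8 the formal minus. B8 also holds two fluorines and the allyl group, attached through C9, with C4 next along the chain and the terminal methylene C3 at the far end. On the right, C3 is joined to C6, and C9 has become the terminal alkene carbon.

The step drawn here, read from left to right, is a transfer of the allyl group from boron to the imine carbon within the adduct of an allylborane with an imine, over a ring of six, giving an aminoborane.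

Reading across the drawing, C3-C6 forms and C9-B8 breaks. C4-C9 rises to a double bond, while C3-C4 and N7-C6 each drop to a single bond. That leaves plain questions. How long are the two key bonds at the saddle point? How far has each one come? How high is the climb, and where does the step end?

The six atoms of the reacting ring take up a chair. The optimised saddle point has lengths of 2.12 Å for C3-C6 and 1.79 Å for C9-B8 at the transition state, and it carries a single imaginary frequency of 337i cm-1. The ends of the path offer a yardstick, with C9-B8 at 1.64 Å at the reactant end of the path and C3-C6 at 1.54 Å at the product end of the path.

Bond orders are Wiberg bond orders in the IAO basis and charges are IAO charges, at B3LYP-D3(BJ)/def2-SVP. C3-C6 stands at 40% of its change in bond order at the transition state, and C9-B8 stands at 27% of its change in bond order. The two forming and breaking bonds have made 34% of their change in bond order on average, and this is an early transition state.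

What about the two ring bonds at nitrogen? The saddle point has a bond order of 1.42 for N7-C6 at the transition state and a bond order of 0.84 for B8-N7. And what charge does the methylene under attack carry? C6 has a charge of -0.03 e on C6 at the reactant end of the path and a charge of -0.08 e on C6 at the transition state.

As for the shape of the route, the path has a single stage. Here the level is ωB97M-V/def2-TZVP//B3LYP-D3(BJ)/def2-SVP in the gas phase, energies are told in free energy (low modes after Grimme, 1 M) and a barrier is measured from the minimum at the reactant end of the path, save where something else is named. For the climb to the saddle point, the calculation gives a barrier that comes to 8.9 kcal/mol above the minimum at the reactant end of the path, in free energy (low modes after Grimme, 1 M) at ωB97M-V/def2-TZVP//B3LYP-D3(BJ)/def2-SVP in the gas phase. The step ends with a -25.1 kcal/mol reaction energy between the minima at the two ends of the path, in free energy (low modes after Grimme, 1 M) at ωB97M-V/def2-TZVP//B3LYP-D3(BJ)/def2-SVP in the gas phase.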